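`O=[C:2]1[CH2:5][C@:3](c2ccc(Br)cc2)(C(F)(F)F)[O:1]1`

Carbon C3 of `O=[C:2]1[CH2:5][C@:3](c2ccc(Br)cc2)(C(F)(F)F)[O:1]1` is a fully substituted stereocentre: it bears a para-bromophenyl group and a trifluoromethyl group, and its two remaining bonds run to the ring oxygen O1 and to the methylene carbon C5. The reaction as drawn is `O=[C:2]1[CH2:5][C@:3](c2ccc(Br)cc2)(C(F)(F)F)[O:1]1>>O=[C:2]=[O:1].FC(F)(F)[C:3](c1ccc(Br)cc1)=[CH2:5]`. As drawn, from left to right, this step is a loss of carbon dioxide from a beta-lactone ([2+2] cycloreversion to an alkene). The reactant is one molecule with a ring of four atoms, which runs O1, C2, C5, C3 and back to O1. C2 is the carbonyl carbon: beside its ring bonds to O1 and C5, it carries an exocyclic oxygen through a double bond. C5 bears two hydrogens and links the carbonyl carbon to C3. O1 is bonded to the carbonyl carbon on one side and to the fully substituted carbon on the other. The bromine on the aryl ring and the three fluorines take part in no bond that changes, and the bonds from C3 to the aryl carbon and the trifluoromethyl carbon stay as drawn. Two ring bonds break: C5-C2 and C3-O1. These lie on opposite sides of the ring, so the ring comes apart into two fragments. Each of the other two ring bonds stays within one fragment: C5-C3 rises to a double bond, and O1-C2 rises to a double bond. The products are carbon dioxide, `O=[C:2]=[O:1]`, whose carbon C2 now bears two double bonds to oxygen, and the alkene `[CH2:5]=[C:3](c1ccc(Br)cc1)C(F)(F)F`, whose carbon C3 holds the aryl and trifluoromethyl groups and a new double bond to the methylene end C5. B3LYP-D3(BJ)/def2-SVP, gas phase, for energies, geometries and harmonic frequencies alike; in this class one molecule passes through the saddle point, and both barriers count from the reactant at its lowest located minimum. Added here is the change in zero-point energy, the energy that a molecule's vibrations keep even at absolute zero. The barrier goes from 38.0 kcal/mol in electronic energy to 35.8 kcal/mol with zero-point energy: by -2.2 kcal/mol. In the 170 reactions counted for this class the median correction is -2.4 kcal/mol, four in five from -2.8 kcal/mol to -2.0 kcal/mol. For a further reaction of the class: its electronic barrier less 2.4 kcal/mol, margin 0.4 kcal/mol: enough in at least four of five counted reactions. Here: 38.0 kcal/mol less 2.4 kcal/mol leaves 35.6 kcal/mol, against 35.8 kcal/mol computed: 0.2 kcal/mol apart, inside the margin. B3LYP-D3(BJ)/def2-SVP puts this step's electronic barrier too low: on the same geometries ωB97M-V/def2-TZVP gives 45.4 kcal/mol.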